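`C[n:5]1[n:7][n:2][c:3](CC(F)F)[n:8]1`

A methyl group on N5 and a difluoroethyl chain on C3 are the two substituents on the ring in `C[n:5]1[n:7][n:2][c:3](CC(F)F)[n:8]1>>C[N-:5][N+:8]#[C:3]CC(F)F.[N:7]#[N:2]`. The step drawn here, read from left to right, is a loss of dinitrogen from a 2,5-disubstituted tetrazole to a nitrile imine.

What does the reactant look like? The ring of `C[n:5]1[n:7][n:2][c:3](CC(F)F)[n:8]1` has five atoms, four nitrogens and one carbon. Going round it, N5 is joined to N7, N7 to N2, N2 to C3, C3 to N8, and N8 back to N5. The two substituted ring atoms, N5 and C3, are separated by N8 on one side and by N7 and N2 on the other. N7, N2 and N8 carry no substituent.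

What is attached to C3? Its chain begins with a methylene carbon. The next carbon carries two fluorine atoms and one hydrogen, so the fluorines sit on the second carbon of the chain, counted from C3.

Which bonds break? Two ring bonds break, C3-N2 and N5-N7. These are the two bonds that tie the pair N7 and N2 to the remainder of the ring, so that pair departs as a separate molecule.

What is new in the products? The ring is gone. In the open chain of `C[N-:5][N+:8]#[C:3]CC(F)F`, C3-N8 is drawn as a triple bond, N8 bears a positive formal charge, and N5, still carrying its methyl group, bears a negative one. The two formal charges cancel, and this product is neutral overall. The second product, `[N:7]#[N:2]`, holds N7-N2 as its triple bond.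

Geometries from B3LYP-D3(BJ)/def2-SVP; on them electronic energies in the gas phase, barriers from the reactant at its lowest located minimum. This step's barrier reads 45.6 kcal/mol at B3LYP-D3(BJ)/def2-SVP and 42.1 kcal/mol at B3LYP-D3(BJ)/def2-TZVP, a move by -3.5 kcal/mol. In its class, 125 steps computed alike, the same change comes to -3.5 kcal/mol in the median and to between -3.8 kcal/mol and -3.2 kcal/mol in eight of ten: this step lies inside that span. In eight of ten or more of these steps the class's median, added to the barrier at B3LYP-D3(BJ)/def2-SVP, gave the barrier at B3LYP-D3(BJ)/def2-TZVP to within 0.3 kcal/mol: on a next step of the class computed alike allow for that much. On this step itself 45.6 kcal/mol with the median added gives 42.1 kcal/mol, 0.0 kcal/mol from the 42.1 kcal/mol at B3LYP-D3(BJ)/def2-TZVP: within that allowance.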